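`[BH3-:1][NH3+:8].COc1cccc([C:2](C(F)(F)F)=[O:7])c1>>[BH2:1][NH2:8].COc1cccc([C@@H:2](C(F)(F)F)[OH:7])c1`

`[BH3-:1][NH3+:8].COc1ccccc1[C:2](C(F)(F)F)=[O:7]>>[BH2:1][NH2:8].COc1ccccc1[C@@H:2](C(F)(F)F)[OH:7]`

The two reactions shown share their class: either one, taken from left to right as drawn, is a transfer of two hydrogens from an amine borane to a carbonyl group.

The single change between the two structures is the place of the methoxy group on the aromatic ring attached to C2. In the 3-methoxyphenyl member, one ring carbon separates the carbon bearing the methoxy group from the ring carbon bonded to C2; in the 2-methoxyphenyl member, those two ring carbons are bonded to each other. Two molecules stand on the left-hand side of each reaction. One is the amine borane, in which B1 is bonded to N8 and bears a formal negative charge, N8 bears a formal positive charge, H1 is one of three hydrogens on B1, and H8 is one of three hydrogens on N8. The other is a ketone: C2 bears the trifluoromethyl group and the ring, and a double bond joins it to O7. Two molecules stand on the right-hand side as well: an alcohol, and an uncharged molecule in which B1 and N8 each carry two hydrogens. In both members H8-O7 forms, H1-C2 forms, H8-N8 breaks, B1-H1 breaks, and C2-O7 drops to a single bond. On both sides of each reaction, the methoxy group stands on none of the atoms whose bonds change and next to none of them.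

Reaction energies are ranked with their signs, the more negative being the lower, and not ranked at 1.0 kcal/mol or less apart; one definition serves both members: right-hand side less left-hand side, taken between the separate, relaxed molecules of the two sides; the four numbers rest on the structures optimised in the gas phase; the four reaction energies are electronic energies, computed at B3LYP-D3(BJ)/def2-SVP.

The reaction energies in the gas phase are -23.2 kcal/mol (the 3-methoxyphenyl member) and -27.7 kcal/mol (the 2-methoxyphenyl member); the difference comes to 4.5 kcal/mol, and the lower value belongs to the 2-methoxyphenyl member.

Taken in a conductor-like polarizable continuum model of toluene, the reaction energy is -18.1 kcal/mol in the 3-methoxyphenyl member's case and -22.1 kcal/mol in the 2-methoxyphenyl member's, so that the 2-methoxyphenyl member lies 4.0 kcal/mol lower.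

The difference, the 2-methoxyphenyl member's reaction energy less the 3-methoxyphenyl member's, is itself a reaction energy: that of a formal exchange, the 2-methoxyphenyl member's reaction run forwards and the 3-methoxyphenyl member's run backwards.

As the medium changes, the 3-methoxyphenyl member's reaction energy shifts by +5.1 kcal/mol, the 2-methoxyphenyl member's by +5.6 kcal/mol; the difference was -4.5 kcal/mol and becomes -4.0 kcal/mol: a change of 0.5 kcal/mol.

For this class the count runs over 271 pairs, which draw on 249 reactions: a pair's difference changes by a median of 0.4 kcal/mol, against 5.8 kcal/mol for a reaction energy alone, both as sizes; in eight pairs out of ten the change is 0.7 kcal/mol or less; 198 pairs can be ranked in the gas phase, and in the conductor-like model of toluene the ranking is unchanged in 190, reversed in none and lost, as too close, in 8; this pair is part of that count.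

For a pair of the class that was not counted, the difference in the gas phase serves as the estimate in the conductor-like model of toluene, to within 0.7 kcal/mol eight times out of ten; of the 198 ranked pairs the ranking survives in 190; single reaction energies are shifted at least twice as much, 5.8 kcal/mol against 0.4 kcal/mol in the median; whether the continuum model is right in itself, these counts do not say.

This pair: a change of 0.5 kcal/mol in the difference, within the 0.7 kcal/mol that covers eight pairs in ten; the ranking is the same both times: the 2-methoxyphenyl member lies lower in the gas phase and in the conductor-like model of toluene.

How often such an estimate holds was counted on some computed cases of the class; for further cases it may hold less often.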